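The bonds to make and break in `FC(F)[c:13]1[cH:8][cH:7][cH:4][c:5]([O:11][CH2:9][CH:10]=[CH2:6])[cH:1]1>>FC(F)[C:13]1=[CH:8][CH:7]=[CH:4][C:5](=[O:11])[C@H:1]1[CH2:6][CH:10]=[CH2:9]` are two: C1-C6 forms and O11-C9 breaks. To me this is a Claisen rearrangement of an allyl aryl ether, and I read it the way I read any such drawing, by walking along the atoms.

The starting material is a benzene ring with two substituents. The difluoromethyl group stands on C13. C5 carries the ether oxygen O11, and O11 carries the allyl group through its methylene carbon C9; C10 and C6 are the two carbons of the terminal double bond. C1 is the ring carbon between C5 and C13, and it carries one hydrogen. C4 is the other ring carbon next to C5, but the drawing sends the allyl group to C1.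

Now walk the chain C1, C5, O11, C9, C10, C6. It is six atoms long, and its two ends are C1 and C6. The new bond joins those ends, and the bond that goes is the middle link of the chain. In the product the allyl group is attached to the ring through C6, and C9, once tied to oxygen, is the terminal methylene. C10-C6 drops to a single bond and C9-C10 rises to a double bond.

The ring pays for all this. C5-O11 rises to a double bond, and that gives the ketone. C1-C5 and C13-C1 each drop to a single bond, which leaves C1 as a saturated carbon holding its hydrogen, the allyl chain, C5 and C13. Around the rest of the ring, C5-C4 and C7-C8 drop to a single bond, and C4-C7 and C8-C13 rise to a double bond. The benzene ring is gone, and the product is a cyclohexadienone with the difluoromethyl group on C13, right beside the new stereocentre at C1. The hydrogen on C1 stays in place as drawn, so the step ends at the ketone and does not reach a phenol. The calculation has the six reacting atoms in a chair-shaped ring at the transition state.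

No structure was relaxed in a solvent: each number there rests on single points at the gas-phase geometries and is set against the gas phase; energies are electronic, at B3LYP-D3(BJ)/def2-SVP, the barrier counted from the minimum at the reactant end of the path; 0.5 kcal/mol or less counts as about the same. The calculation finds a barrier of 31.6 kcal/mol in the gas phase. In the conductor-like model acetonitrile lowers the barrier by 1.2 kcal/mol and toluene lowers it by 0.7 kcal/mol. In SMD acetonitrile lowers the barrier by 0.7 kcal/mol and toluene lowers it by 0.3 kcal/mol: the second counts as about the same as in the gas phase. Which of the two continuum models is used, the conductor-like one or SMD, moves the barrier by no more than 0.5 kcal/mol for either solvent. By charge is meant the IAO charge. The labelled atoms are the six ring carbons C1, C4, C5, C7, C8 and C13, the oxygen O11 and the allyl carbons C9, C10 and C6; at them C1-C6 forms, O11-C9 breaks, and the bonds C5-O11, C9-C10, C10-C6, C1-C5, C13-C1, C5-C4, C4-C7, C7-C8 and C8-C13 change order. Signs aside, the labelled atoms bear 0.19 e more charge at the transition state than at the reactant end of the path. In every 100 steps computed alike whose labelled atoms bear over 0.10 e more charge, signs aside, at the transition state, acetonitrile in the conductor-like model lowers the barrier in 64, raises it in 15 and leaves it about the same in 21: this step belongs to the 64 with the lower barrier; in SMD acetonitrile lowers this step's barrier.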